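`[CoH:4]<-1(<-[C-]#[O+])(<-[CH:5](=[CH2:3]1)C[C@@H]1O[C@@H]2CO[C@H](O[C@H]2[C@H](OC)[C@H]1OC)c1ccccc1)(<-[C-]#[O+])<-[P:1](C)(C)C`

Same on both sides: the sugar-derived chain on C5, with its methoxy groups and its phenyl-bearing acetal ring, rides through untouched. Here is the step in full: `[CoH:4]<-1(<-[C-]#[O+])(<-[CH:5](=[CH2:3]1)C[C@@H]1O[C@@H]2CO[C@H](O[C@H]2[C@H](OC)[C@H]1OC)c1ccccc1)(<-[C-]#[O+])<-[P:1](C)(C)C>>[Co:4]([CH2:3][CH2:5]C[C@@H]1O[C@H]2[C@@H](O[C@@H](OC2)c2ccccc2)[C@H](OC)[C@H]1OC)(<-[P:1](C)(C)C)(<-[C-]#[O+])<-[C-]#[O+]`

Arrows in the drawing mark ligand atoms that lend electrons to the metal, and neighbouring carbons with arrows are held side-on as one unit. In the starting complex Co4 carries trimethylphosphine and two carbon monoxide ligands. The alkene C3-C5 sits side-on on Co4 at first, and H4 is bonded to the metal. In the end drawing, C3 is the only carbon bonded to Co4, and C5 carries the former H4. The drawing shows an insertion of an alkene into a cobalt-hydrogen bond that gives the linear alkyl. C5-H4 forms, and Co4-H4 and Co4-C5 pass into an agostic contact. Behind both geometries and energies stands OrbMol v2 (a neural network potential); OrbMol v2 aims to copy ωB97M-V/def2-TZVPD, and a small network trained at that level on similar steps corrected both geometries and energies. The complex was computed as a singlet throughout. One arrangement of the ligands was computed, and no other reactive group of the molecule was examined.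

The forecaster had the drawing, the kind of step, the method and a note on the starting form, and no number. The forecaster reasoned that bringing the alkene into line with the metal-hydrogen bond would cost part of the back-donation from the metal and account for a sizeable share of the barrier. It judged that the strong phosphine made H4 more hydridic and more mobile, which should help, while the carbonyls kept the metal fairly electron-poor and receptive. It expected the sugar-derived chain to be carried away from the metal and add only mild crowding. It reasoned that a neighbouring carbon-hydrogen bond or a ring oxygen could partly fill the vacant site in the product. It also judged that the strong metal-carbon bond and the new carbon-hydrogen bond would offset the lost side-on donor, leaving the step slightly downhill. It expected a tight saddle point resembling an agostic alkyl, with H4 still held by Co4 and its bond to C5 long but clearly developing.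

Okay, on to the calculation. Values are gas-phase electronic energy, counted from the starting minimum. The path climbs to a saddle point 8.4 kcal/mol above the start. The path started from a single starting conformer. Verdict on the climb: the guess of 12.0 kcal/mol for the barrier turned out 3.6 kcal/mol too high. The profile also holds a return barrier of 6.3 kcal/mol. The step ends 2.1 kcal/mol above its start, and the guess for end minus start, -1.0 kcal/mol, proved 3.1 kcal/mol too low. Zero-point energy is left out of the electronic energies, while a hydrogen moves in this step.

Now the geometry, worth going through slowly. At the start the alkene lies across the line from Co4 to H4, so its turn is part of the climb. At the start P1 stands opposite H4 on Co4, and at the end it stands beside H4. Co4-H4 goes from 1.46 Å through 1.49 Å at the top to 1.75 Å, and the guess for Co4-H4 at the saddle point, 1.53 Å, ended up 0.04 Å too long. C5-H4 passes from 1.63 Å at the top to 1.17 Å at the finish, and the guess for C5-H4 in the transition structure, 1.62 Å, was 0.01 Å too short. At the outset Co4-C5 is 2.08 Å, at the top 2.14 Å, at the finish 2.23 Å. Co4-C3 runs from 2.07 Å at the top to 1.95 Å at the finish, and C5-C3 measures 1.40 Å at the top, against 1.39 Å at the outset and 1.51 Å at the finish. Co4-P1 runs from 2.23 Å through 2.15 Å at the top to 2.19 Å. The angle Co4-H4-C5 measures 86° at the top. One last note for the end structure: at the end H4 and C5 are held by Co4 in an agostic contact that is not drawn.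

The drawing fixed which carbon ends on cobalt, and the calculation did not choose it.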